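We begin where the forecaster began, with the drawing alone. On the board we have `O=[C:5]1[O:6][CH2:4][CH:3]=[CH:1][C@H:9]1c1ccccn1>>O=[C:5]=[O:6].c1ccc(/[CH:9]=[CH:1]\[CH:3]=[CH2:4])nc1`. The forecaster thought at once of a ring that comes apart in one event. The step drawn here, read from left to right, is a retro-hetero-Diels-Alder loss of carbon dioxide from a 3,6-dihydro-2-pyranone to a diene.

Let us read the drawing slowly. The ring is six-membered, running through C5, O6, C4, C3, C1 and C9. C5 is the carbonyl carbon, joined to C9 and O6. C4 is a methylene carbon joined to O6, and the ring's double bond lies between C3 and C1. Two ring bonds break, C9-C5 and C4-O6. Across the four remaining chain carbons, C9-C1 and C3-C4 rise to double bonds, and C1-C3 drops to a single bond. O6-C5 rises to a double bond, and that pair of atoms leaves as carbon dioxide.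

C9 carries the pyridyl ring. The forecaster reasoned that partial radical or anionic character at C9 would spread into that ring and into the emerging diene. C9-C5 should therefore run ahead and be the longer of the two breaking bonds. The forecaster judged that C4-O6 would get less extra stabilization and would lag.

Now the height of the climb. The forecaster argued that the product side would gain a conjugated diene and a very stable small molecule. The pyridyl ring should lower the barrier a little. The forecaster concluded that these points would allow one firm figure for the free-energy barrier.

One more question stays on the board, and that is where the saddle point should sit. The forecaster pictured both bonds stretched, the diene largely formed and the carbon dioxide fragment beginning to straighten. It concluded that the saddle point would lie about midway along the path, neither clearly early nor late.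

With the forecast written down, we can open the calculation. The level is ωB97M-V/def2-TZVP//B3LYP-D3(BJ)/def2-SVP in the gas phase and the energies are given in free energy (harmonic, 1 M), unless something else is named; a barrier is counted from the reactant at its lowest located minimum. We take the two ends of the step to begin with, and between them the calculation puts a reaction energy of -13.0 kcal/mol in free energy (harmonic, 1 M) between the separate, relaxed molecules of the two sides at ωB97M-V/def2-TZVP//B3LYP-D3(BJ)/def2-SVP in the gas phase. For the climb itself we get a barrier in free energy (harmonic, 1 M) above the reactant at its lowest located minimum at ωB97M-V/def2-TZVP//B3LYP-D3(BJ)/def2-SVP in the gas phase that comes to 45.2 kcal/mol. The blind forecast of 33.0 kcal/mol for the barrier in free energy (harmonic, 1 M) above the reactant at its lowest located minimum at ωB97M-V/def2-TZVP//B3LYP-D3(BJ)/def2-SVP in the gas phase lies 12.2 kcal/mol under the calculated value.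

Now we go to the geometry, taking one bond at a time. The bond next to the pyridyl ring opens with C9-C5 at 1.53 Å at the reactant end of the path. Moving along the path we come to C9-C5 at 1.85 Å at the transition state. The forecast of 2.35 Å for C9-C5 is 0.50 Å longer than the calculated value. The carbon-oxygen bond of the ring opens with C4-O6 at 1.43 Å at the reactant end of the path and then comes to C4-O6 at 2.13 Å at the transition state. The forecast of 2.05 Å for C4-O6 is 0.08 Å shorter than the calculated value and counts as a hit.

Lengths are one view of the molecule, and we want a second one from the electrons. The bond orders are of Wiberg's kind, in the IAO basis and the charges are IAO charges, at B3LYP-D3(BJ)/def2-SVP. The path runs in one stage. Along the carbon chain we find C9-C1 with a bond order of 1.26 at the transition state, C3-C4 with a bond order of 1.44 and C1-C3 with a bond order of 1.48. In the departing fragment we have O6-C5 with a bond order of 1.55. On O6 the charge runs from -0.32 e on O6 at the reactant end of the path to -0.41 e on O6 at the transition state. C5 opens with 0.52 e on C5 at the reactant end of the path and then shows 0.54 e on C5 at the transition state.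

That leaves the two breaking bonds, and here we find C9-C5 with a bond order of 0.54 and C4-O6 with a bond order of 0.30. C9-C5 has covered 42% of the way to its product bond order, and C4-O6 has covered 68% of the way to its product bond order. C4-O6 is further along than C9-C5 at the transition state. The blind forecast that C9-C5 would run ahead and be the longer of the two breaking bonds does not hold. The step as a whole carries a synchronicity of 0.77 at the transition state. On average the two breaking bonds stand at 55% of their change in bond order at the transition state. The blind forecast that the transition state would be central holds: the saddle point is central.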